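Start with the four-membered ring of `O=[C:1]1[CH:7]=[CH:8][C@@H:9]1F`. C1 carries the carbonyl oxygen, C9 carries the fluorine and one hydrogen, and C7 and C8 hold the ring's double bond. The carbonyl carbon and the fluorine-bearing carbon are bonded directly to each other. The step as drawn is `O=[C:1]1[CH:7]=[CH:8][C@@H:9]1F>>O=[C:1]=[CH:7]/[CH:8]=[CH:9]/F`. As drawn, from left to right, this step is an electrocyclic ring opening of a cyclobutenone to a vinylketene.

The two sides of the drawing tell which bonds have to change. C1-C9 breaks and the ring opens to a chain. C1-C7 rises to a double bond, C8-C9 rises to a double bond, and C7-C8 drops to a single bond.

A careful reader now has two questions. How high is the saddle point between these two structures? And when somebody quotes "the barrier", which kind of energy is meant? A drawing answers neither, and each answer needs its own number.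

The convention comes first: here the level is ωB97M-V/def2-TZVP//B3LYP-D3(BJ)/def2-SVP in the gas phase, energies are told in electronic energy and a barrier is measured from the reactant at its lowest located minimum, save where something else is named. The plainest quantity opens the account, and in the calculation the ring opening has a barrier of 25.5 kcal/mol above the reactant at its lowest located minimum, in electronic energy at ωB97M-V/def2-TZVP//B3LYP-D3(BJ)/def2-SVP in the gas phase.

Zero-point energy is the next term to ask about: what does the step cost once it is counted? Computed, the step carries a barrier of 23.8 kcal/mol above the reactant at its lowest located minimum, in electronic energy with zero-point energy at ωB97M-V/def2-TZVP//B3LYP-D3(BJ)/def2-SVP in the gas phase. Is enthalpy a different matter? For the same saddle point there stands a barrier of 23.8 kcal/mol above the reactant at its lowest located minimum, in enthalpy at ωB97M-V/def2-TZVP//B3LYP-D3(BJ)/def2-SVP in the gas phase.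

Free energy comes in several variants, and each has to be asked for separately. The harmonic variant gives a barrier of 23.7 kcal/mol above the reactant at its lowest located minimum, in free energy (harmonic, 1 atm) at ωB97M-V/def2-TZVP//B3LYP-D3(BJ)/def2-SVP in the gas phase. Seen as a shift, the barrier, counted from the reactant at its lowest located minimum, falls by 1.8 kcal/mol when free energy (harmonic, 1 atm) takes the place of electronic energy at B3LYP-D3(BJ)/def2-SVP in the gas phase.

What about the soft vibrations? The treatment of low modes after Grimme gives each vibration an entropy between that of a harmonic oscillator and that of a free rotor, closer to the rotor the softer the vibration, while zero-point energy and enthalpy stay harmonic. With that treatment the ring opening has a barrier of 23.7 kcal/mol above the reactant at its lowest located minimum, in free energy (low modes after Grimme, 1 atm) at ωB97M-V/def2-TZVP//B3LYP-D3(BJ)/def2-SVP in the gas phase.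

One choice remains, the standard state. The harmonic treatment there gives a barrier of 23.7 kcal/mol above the reactant at its lowest located minimum, in free energy (harmonic, 1 M) at ωB97M-V/def2-TZVP//B3LYP-D3(BJ)/def2-SVP in the gas phase. The low-mode treatment gives a barrier of 23.7 kcal/mol above the reactant at its lowest located minimum, in free energy (low modes after Grimme, 1 M) at ωB97M-V/def2-TZVP//B3LYP-D3(BJ)/def2-SVP in the gas phase.

Where does the step lead? Opening the ring comes with a reaction energy of -2.0 kcal/mol between the minima at the two ends of the path, in electronic energy at ωB97M-V/def2-TZVP//B3LYP-D3(BJ)/def2-SVP in the gas phase. The path also carries a reaction energy of -5.7 kcal/mol between the minima at the two ends of the path, in electronic energy at B3LYP-D3(BJ)/def2-SVP in the gas phase.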